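`[CuH:1]<-1<-2(<-[P](C)(C)CCC[P]1(C)C)<-[CH2:3]=[CH:2]2C[C@]1(CC=C)C(N(C(c2c1cccc2)=O)c1ccc(C#N)cc1)=O`

On Cu1 we find two phosphorus atoms of one chelate, the hydrogen H1 and the alkene C3-C2: `[CuH:1]<-1<-2(<-[P](C)(C)CCC[P]1(C)C)<-[CH2:3]=[CH:2]2C[C@]1(CC=C)C(N(C(c2c1cccc2)=O)c1ccc(C#N)cc1)=O>>[Cu:1]<-1([CH2:3][CH2:2]C[C@@]2(C(N(C(=O)c3ccccc23)c2ccc(cc2)C#N)=O)CC=C)<-[P](C)(C)CCC[P]1(C)C`. An arrow in the drawing marks a ligand atom that lends electrons to the metal, and neighbouring carbons with arrows are held side-on as one unit. In the starting complex Cu1 carries bis(dimethylphosphino)propane. The alkene hangs by a methylene link from a fully substituted carbon of a six-membered imide ring fused to a benzene ring; that carbon also bears an allyl group, and the imide nitrogen bears a cyanophenyl group. The step is the shift of a hydride from copper to the inner carbon of a bound alkene. As drawn, C2-H1 forms, and Cu1-H1 and Cu1-C2 break. OrbMol v2 (a neural network potential) provided both energies and geometries; the potential was trained to reproduce ωB97M-V/def2-TZVPD, and geometries and energies carry a correction from a small network, which learned at that level from related steps but from none that leave copper on the end carbon.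

Now we ask what the drawing leaves open. Which carbon of the alkene takes the hydrogen, and who chose it? The direction of addition was fixed by the drawing and not chosen by the calculation, and the direction with Cu1 on C2 is not covered here. Does the allyl group or the imide compete for the hydride? Whether the hydride would take another group of the molecule first was not examined. Which spin state do we carry along? The complex was computed as a singlet throughout.

Now we turn to the shape. At the start, H1 is bonded to Cu1 and both alkene carbons hold on to the metal. We follow each of these contacts on to the saddle point. Cu1-H1 passes from 1.60 Å at the start to 1.61 Å in the transition state. C2-H1 is 1.65 Å at the saddle. Cu1-C2 is 2.18 Å at the start and 2.11 Å at the transition state. C2-C3 moves from 1.36 Å at the start to 1.42 Å in the transition state. At the end, Cu1 holds C3 as an alkyl carbon and C2 is a methylene carbon. Bond lengths at the end are not given, as too few were checked.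

Last, we put the energies on the board. The zero is the starting form, in gas-phase electronic energy. We read a barrier that comes to 12.1 kcal/mol. The barrier comes from a single starting conformer. The end lies 13.9 kcal/mol below the start, and the same profile gives a return barrier of 26.0 kcal/mol. The electronic energies include no zero-point energy, while a hydrogen moves in this step. The other steps of the cycle were not computed.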